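Two bonds have to be made in `C[C:1](C)=[N+:6]=[N-:3].C/[CH:7]=[N:9]/C>>C[C:1]1(C)[N:6]=[N:3][N:9](C)[C@@H:7]1C`: C1-C7 and N3-N9. Nothing has to be broken outright. C1-N6 drops to a single bond and C7-N9 drops to a single bond, each pair of atoms staying joined. The step drawn here, read from left to right, is a 1,3-dipolar cycloaddition of a diazo compound to an imine.

What does the diazo compound bring? In `C[C:1](C)=[N+:6]=[N-:3]` a chain of three atoms runs C1, N6, N3. C1 carries two methyl groups and no hydrogen, and its double bond goes to N6. N6 bears the formal positive charge and has a double bond to N3 as well. N3 is the end of the chain, bears the formal negative charge and has no other substituent.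

What does the imine bring? In `C/[CH:7]=[N:9]/C` the double bond joins C7 and N9. C7 carries a methyl group and one hydrogen; N9 carries a methyl group. The two methyl groups are drawn trans across that double bond. Neither atom bears a formal charge.

Which atom meets which? The carbon end of the diazo compound, C1, pairs with the carbon of the imine, C7. The nitrogen end, N3, pairs with the nitrogen of the imine, N9.

What is new in the product `C[C@H:7]1[N:9](C)[N:3]=[N:6][C:1]1(C)C`? A ring of five atoms runs C1, N6, N3, N9, C7, closed by C1-C7 and N3-N9. The formal charges are gone, with N6 and N3 drawn as a double bond inside the ring. C7 is now a drawn stereocentre, and N9 now bears three single bonds.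

On geometries from B3LYP-D3(BJ)/def2-SVP throughout: electronic energies in the gas phase, with barriers from the separated molecules.

19.9 kcal/mol at M06-2X/def2-TZVP, 18.2 kcal/mol at ωB97M-V/def2-TZVP: this step's barrier moves by -1.7 kcal/mol between the two.

Its class, 54 steps computed alike, has a median of -1.8 kcal/mol for that change, with eight of ten from -2.4 kcal/mol to -0.9 kcal/mol: this step lies inside that span.

In eight of ten or more of these steps the class's median, added to the barrier at M06-2X/def2-TZVP, gave the barrier at ωB97M-V/def2-TZVP to within 0.9 kcal/mol: on a next step of the class computed alike allow for that much.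

On this step itself 19.9 kcal/mol with the median added gives 18.1 kcal/mol, 0.1 kcal/mol from the 18.2 kcal/mol at ωB97M-V/def2-TZVP: within that allowance; taken as it is, the barrier at M06-2X/def2-TZVP misses that at ωB97M-V/def2-TZVP by 1.7 kcal/mol; this step is itself among the 54 steps counted.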